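In `COC(=O)[CH:1]=[N+:6]=[N-:7].C[C:4]#[C:9]C(F)F>>COC(=O)[C@@H:1]1[N:6]=[N:7][C:9](C(F)F)=[C:4]1C` the bonds to be made are C1-C4 and N7-C9. As drawn, from left to right, this step is a 1,3-dipolar cycloaddition of a diazo compound to an alkyne. The diazo compound `COC(=O)[CH:1]=[N+:6]=[N-:7]` carries a methyl ester group and one hydrogen on C1, and C1 is double-bonded to N6, the central nitrogen with the formal positive charge; the terminal nitrogen N7 bears the formal negative charge. The alkyne `C[C:4]#[C:9]C(F)F` has a methyl group on C4 and a difluoromethyl group on C9. The new bond C1-C4 joins the ester-bearing carbon to the methyl-bearing alkyne carbon, and the new bond N7-C9 joins the terminal nitrogen to the difluoromethyl-bearing carbon. No bond breaks outright: C1-N6 drops to a single bond, and C4-C9 drops to a double bond. The new five-membered ring of `COC(=O)[C@@H:1]1[N:6]=[N:7][C:9](C(F)F)=[C:4]1C` carries no formal charges, and C1 is now a saturated stereocentre. Geometries from B3LYP-D3(BJ)/def2-SVP; on them electronic energies in the gas phase, barriers from the complex of the two partners. From M06-2X/def2-TZVP to ωB97M-V/def2-TZVP this step's barrier goes from 26.7 kcal/mol to 24.8 kcal/mol: by -1.9 kcal/mol. Computed alike, 54 steps of its class show a median move of -1.5 kcal/mol; eight of ten moves range from -2.1 kcal/mol to -1.1 kcal/mol: this step lies inside that span. The rule to carry over to a next step of this class computed alike: barrier at M06-2X/def2-TZVP plus the class's median gives the barrier at ωB97M-V/def2-TZVP, within 0.6 kcal/mol for eight of ten or more of the steps counted. With no median added, this step's two barriers, 26.7 kcal/mol and 24.8 kcal/mol, are 1.9 kcal/mol apart; the median puts the sum at 25.2 kcal/mol, a distance of 0.4 kcal/mol: within the allowance. This step is itself among the 54 steps counted.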